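The bonds that have to be made and broken can be read from the atom labels of the reaction `C/C(CC#N)=[C:5]1\[CH2:1][C:4](=O)[O:2]1>>CC(CC#N)=[C:5]=[O:2].O=[C:4]=[CH2:1]`. As drawn, from left to right, this step is a [2+2] cycloreversion of a 4-alkylidene beta-lactone to two ketenes. The reactant holds a four-membered ring in the sequence C1, C4, O2, C5, and the ring closes through the bond from C5 to C1. C1 is a methylene carbon with two hydrogens. C4 is the carbonyl carbon of the lactone and carries an exocyclic oxygen. O2 is the ring oxygen, joined to C4 and C5. C5 bears an exocyclic double bond to an alkene carbon, which carries a methyl group and a cyanomethyl group. C1-C5 breaks and C4-O2 breaks, and no pair of atoms acquires a bond that the reactant lacks. C1-C4 rises to a double bond, and O2-C5 rises to a double bond. C1 and C4, with the exocyclic oxygen, make up the unsubstituted ketene `C=C=O`. C5 and O2, with the alkene carbon and its two groups, make up the substituted ketene `CC(=C=O)CC#N`. The structures are the gas-phase ones throughout, and a solvent model is laid on them in single-point calculations; the level is B3LYP-D3(BJ)/def2-SVP throughout, and the kind of energy is electronic; every barrier is taken from the reactant at its lowest located minimum. This step's barrier stands at 48.6 kcal/mol in the gas phase and at 45.5 kcal/mol in a conductor-like polarizable continuum model of toluene; the shift with the change of medium is -3.1 kcal/mol. In the class as counted, 55 steps, the median shift of the barrier is -2.5 kcal/mol; eight of ten lie between -3.6 kcal/mol and -1.5 kcal/mol; this step, itself counted, lies within that span. As for a further step of this class, its barrier in the gas phase less 2.5 kcal/mol stands for the one in the conductor-like model of toluene; the margin that goes with the estimate is 1.1 kcal/mol, the farthest that the span runs from its median; that margin is on the change of medium alone. For the step at hand, 48.6 kcal/mol less 2.5 kcal/mol gives 46.1 kcal/mol, beside 45.5 kcal/mol computed in the conductor-like model of toluene, and that leaves 0.6 kcal/mol, inside the margin; had nothing been taken off, 3.1 kcal/mol would lie between the two.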